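For the step `C[C:10]([OH:3])([CH2:4][C:2](O)=[O:6])[CH2:9]N>>[H]/[O+]=[C-:2]\[OH:6].C[C:10](=[O:3])[CH2:4][CH2:9]N`, how high is the barrier, and what are the distances of the five forming and breaking bonds at the transition state? Give the answer in the following convention. The saddle point and the energies are the RGD1 data set's: electronic energies at B3LYP-D3/TZVP in the gas phase, each side as the set optimised it, each molecule on its own. The set assigned the saddle point to this reaction with a trained classifier and reports no path followed from it at a DFT level. Bond orders (Wiberg, IAO basis) and IAO charges are ours, at B3LYP-D3(BJ)/def2-SVP on the set's geometries.

Read the structures. In the reactant `C[C:10]([OH:3])([CH2:4][C:2](O)=[O:6])[CH2:9]N`, C10 bears a methyl group, the hydroxyl group O3-H3, the aminomethyl carbon C9 and the methylene carbon C4, and C4 bears the carboxyl carbon C2 with its carbonyl oxygen O6. In the products, C2 has left with both of its oxygens as `[H]/[O+]=[C-:2]\[OH:6]`, and the former H3 sits on O6. The other product is the ketone `C[C:10](=[O:3])[CH2:4][CH2:9]N`, in which C9 is bonded to C4 and C10 has a double bond to O3. So C4-C2, C10-C9 and O3-H3 break, while C4-C9 and O6-H3 form. C10-O3 rises to a double bond, C2-O6 drops to a single bond, and the bond from C2 to its other oxygen becomes double as drawn. The reacting atoms form a ring of seven atoms at the transition state.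

Where do the five bonds stand at the saddle point? The optimised structure has 2.28 Å for C4-C9 and 1.48 Å for O6-H3 and 2.53 Å for C4-C2 and 2.23 Å for C10-C9 and 1.05 Å for O3-H3 at the transition state.

How far has each bond changed there? For the two breaking carbon-carbon bonds, C4-C2 has made 78% of its change in bond order, and C10-C9 has made 72% of its change in bond order. For the new carbon-carbon bond, C4-C9 has made 26% of its change in bond order. For the hydrogen shift, O6-H3 has made 25% of its change in bond order, and O3-H3 has made 24% of its change in bond order. On the hydrogen between its two oxygens: O6-H3 and O3-H3 are about equally far along at the transition state. Set against the new bond at the same carbon, C4-C2 is further along than C4-C9 at the transition state.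

What kind of transition state is this overall? In the calculation, the several forming and breaking bonds have made 45% of their change in bond order on average at the transition state, and the transition state is central.

How high is the saddle point? The computed climb is a barrier of 94.3 kcal/mol above the reactant. What does the product side cost? The step has a 66.1 kcal/mol reaction energy. For the back reaction there is a reverse barrier above the separate products that comes to 28.2 kcal/mol.

Answer: a barrier of 94.3 kcal/mol above the reactant at B3LYP-D3/TZVP; C4-C9 at 2.28 Å and O6-H3 at 1.48 Å and C4-C2 at 2.53 Å and C10-C9 at 2.23 Å and O3-H3 at 1.05 Å at the transition state.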